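The reaction `CC(C)O[C:2](=[CH2:6])[CH2:1][O:7][S@@:8](C)=O>>CC(C)O[C:2]([CH2:6][S@:8](C)(=O)=[O:7])=[CH2:1]` has an isopropoxy group on C2, the carbon that stands between the two methylene carbons C1 and C6, and a methyl group on the sulfur S8. The step drawn here, read from left to right, is a [2,3] rearrangement of an allyl sulfinate to an allyl sulfone. The reactant is a sulfinate ester: C6 is a terminal methylene end, double-bonded to C2, while C1 is a methylene group singly bonded to C2 and to the ester oxygen O7, and O7 is singly bonded to S8, which also carries a doubly bonded oxygen. The product is a sulfone, in which S8 carries the methyl group, C6 and two doubly bonded oxygens, one of them O7. In this step the new bond C6-S8 forms and C1-O7 breaks. C2-C1 rises to a double bond, C6-C2 drops to a single bond, and O7-S8 rises to a double bond. At the saddle point, the reacting atoms form a ring of five atoms: S8, O7, C1, C2 and C6. The structures are the gas-phase ones throughout, and a solvent model is laid on them in single-point calculations; each barrier stands above the reactant at its lowest located minimum; all barriers rest on electronic energies from B3LYP-D3(BJ)/def2-SVP. The barrier of this step is 39.5 kcal/mol in the gas phase, 37.4 kcal/mol in a conductor-like polarizable continuum model of toluene, a shift of -2.1 kcal/mol with the change of medium. Taking the 96 counted steps of the class together, the median of the shifts is -1.7 kcal/mol, and -2.4 kcal/mol to -1.4 kcal/mol is the span of eight in ten; this step, itself counted, lies within that span. If a further step of this class is in question, the estimate of the barrier in the conductor-like model of toluene is the value in the gas phase less 1.7 kcal/mol; that estimate has a margin of 0.7 kcal/mol (so far does the span reach from its median); what the margin covers is the shift's spread among the counted steps, not a model's error. Carried out on this step, the rule gives 39.5 kcal/mol less 1.7 kcal/mol, that is 37.8 kcal/mol, beside 37.4 kcal/mol computed in the conductor-like model of toluene; the gap, 0.4 kcal/mol, lies inside the margin; the barrier in the gas phase, left as it is, lies 2.1 kcal/mol from the value computed in the conductor-like model of toluene.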